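Student: When this azide meets this alkyne, what happens along the path from the two separate molecules to the ring?

Tutor: Start at the reactant end, with both molecules still as they are drawn. The azide is `N#CC[N:7]=[N+:5]=[N-:1]`. Its three nitrogens stand in a row: N7 carries the cyanomethyl group, N5 is the middle atom with the formal positive charge, and N1 is the terminal atom with the formal negative charge. The alkyne is `N#C[C:6]#[CH:8]`. Its triple bond joins C6, which bears a cyano group, to C8, which bears the hydrogen.

Now look at the product, `N#CC[n:7]1[n:5][n:1][cH:8][c:6]1C#N`. It is a ring of five atoms: N7, N5, N1, C8 and C6. To close it, two bonds form. N7-C6 is a new bond between the substituted nitrogen and the cyano-bearing carbon. N1-C8 is a new bond between the terminal nitrogen and the carbon with the hydrogen. Within the ring, the atoms N7 and N5, the atoms N5 and N1, and the atoms C6 and C8, stay joined, though the bonding between them is drawn differently in the product.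

That leaves several questions open. Does the path run through one stage or through an intermediate? Where on it does the transition state lie? How high is it? And which of the two new bonds has come further there?

Two conventions are needed to read what comes next. For the bonding, bond orders are Wiberg bond orders in the IAO basis and charges are IAO charges. For the energies, the level is B3LYP-D3(BJ)/def2-SVP in the gas phase and the energies are given in electronic energy, unless something else is named; a barrier is counted from the complex of the two partners.

On the shape of the route, the path has a single stage. The place to look at now is the top of the climb, and there the two gaps between the azide ends and the alkyne carbons are what to watch: at 31% of the stretch of the path in which the bonds change the electronic energy at B3LYP-D3(BJ)/def2-SVP in the gas phase is 17.8 kcal/mol above the complex of the two partners, with N7-C6 at 2.21 Å (bond order 0.25), N1-C8 at 2.10 Å (0.34). This is the saddle point itself, for the transition state comes at 31% of the stretch of the path in which the bonds change. As to its character, judged by how far the bond changes have come, the transition state is early. On the question of the two new bonds, at the transition state, N1-C8 and N7-C6 are about equally far along.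

The height of this point is the barrier. The optimised structures yield a barrier in electronic energy above the complex of the two partners at B3LYP-D3(BJ)/def2-SVP in the gas phase that comes to 17.8 kcal/mol. A single-point energy on the same geometries returns a barrier in electronic energy above the complex of the two partners at ωB97M-V/def2-TZVP//B3LYP-D3(BJ)/def2-SVP in the gas phase that comes to 21.5 kcal/mol.

Beyond the top, each new bond has a midpoint of its own to mark. In the calculation, N1-C8 reaches half of its change at 52% of the stretch of the path in which the bonds change, and N7-C6 reaches half of its change at 58% of that stretch.

What remains is the product end of the stretch, where the same two contacts can be read as ring bonds: at 100% of the stretch of the path in which the bonds change the electronic energy at B3LYP-D3(BJ)/def2-SVP in the gas phase is 55.1 kcal/mol below the complex of the two partners, with N7-C6 at 1.44 Å (bond order 1.13), N1-C8 at 1.38 Å (1.31).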